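`C[C:3](C)=[N+:6](c1ccccc1)[BH3-:4]`

H4-C3 has to form and B4-H4 has to break in `C[C:3](C)=[N+:6](c1ccccc1)[BH3-:4]>>C[CH:3](C)[N:6](c1ccccc1)[BH2:4]`. The step drawn here, read from left to right, is a hydride shift from boron to carbon in the Lewis adduct of a borane and an imine. The step starts from the Lewis adduct of the borane and the imine, and the B-N bond stays; the saddle point and the path are computed here for that adduct alone, in the gas phase. Start with the reactant, `[BH3-:4][N+:6](=[C:3](C)C)c1ccccc1`. B4 carries three hydrogens, H4 among them, and a formal negative charge. Its fourth bond goes to N6, which carries a formal positive charge. N6 also bears a phenyl ring and is double-bonded to C3. Beyond that double bond, C3 has two methyl groups and no hydrogen. H4 is bonded to B4, B4 to N6 and N6 to C3, so two atoms lie between H4 and C3 as drawn. In the product, `[BH2:4][N:6](c1ccccc1)[CH:3](C)C`, H4-C3 is the new bond and C3-N6 drops to a single bond. C3 now bears the former H4, two methyl groups and N6. B4 now bears two hydrogens, and the formal charges on B4 and N6 are gone. The class here is one where one molecule passes through the saddle point; the barriers stand above the reactant at its lowest located minimum, and B3LYP-D3(BJ)/def2-SVP, gas phase, supplied energies, geometries and harmonic frequencies. Zero-point energy is what a molecule's vibrations keep at absolute zero; a barrier takes in its change from starting point to saddle point. A correction of -0.7 kcal/mol leads from this step's barrier of 25.9 kcal/mol in electronic energy to 25.2 kcal/mol with zero-point energy. Over 108 counted steps of the class: a median correction of -1.4 kcal/mol, -1.7 kcal/mol to -0.9 kcal/mol for four in five; this step's correction lies over that range. With only the electronic barrier of a further step in hand: take off 1.4 kcal/mol, keep 0.5 kcal/mol as margin; at least four of five counted steps lay inside. For this step the median correction gives 24.5 kcal/mol, the computed barrier 25.2 kcal/mol: a gap of 0.7 kcal/mol, outside the margin.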